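Notes on this step. The forecaster could see the two structures, the bonds that change, the level and the medium; every computed number stayed hidden from it. The reaction as drawn is `C[C:7](=[O:6])/[CH:8]=[CH:4]/O.[CH4:1]>>C/[C:7]([OH:6])=[CH:8]/[CH:4](O)[CH3:1]`. Here partner A is `[CH4:1]`, which bears C1 and H1, and partner B is `C[C:7](=[O:6])/[CH:8]=[CH:4]/O`, which bears C4, O6, C7 and C8.

Reading the drawing: C1-H1 breaks, O6-H1 forms and C4-C1 forms. Along the chain of partner B, C7-O6 drops to a single bond, C7-C8 rises to a double bond and C4-C8 drops to a single bond. The reacting atoms H1, C1, C4, C8, C7 and O6 form a ring of six atoms at the transition state. The hydroxyl group stays on C4 and the methyl group stays on C7.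

The forecaster reasoned that the carbonyl oxygen should be a reasonable hydrogen acceptor. It reasoned that the polarised enone should make C4 electrophilic. The hydroxyl group on C4 should push electron density toward C4 and slightly counteract that. The forecaster thought methane would undo most of this help. Its carbon-hydrogen bond would be strong and apolar, with no way to delocalize charge. The forecaster argued that C1 would have to rehybridize as well. From these points the forecaster guessed a barrier above the separated molecules.

For the geometry, the forecaster assumed the hydrogen would be partly transferred at the transition state. It expected the new carbon-carbon bond to be incompletely formed there. The forecaster guessed one length for O6-H1 and one for C4-C1 from that image. The forecaster assumed near-neutral energetics for the trade of bonds. The forecaster concluded that the transition state should be central.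

Now the calculation. What follows is electronic energy at ωB97M-V/def2-TZVP on geometries from B3LYP-D3(BJ)/def2-SVP in the gas phase wherever nothing else is named, with each barrier counted from the separated molecules. A first number for the climb is a 47.1 kcal/mol barrier in electronic energy above the separated molecules at B3LYP-D3(BJ)/def2-SVP in the gas phase. The main figure is a 51.5 kcal/mol barrier in electronic energy above the separated molecules at ωB97M-V/def2-TZVP//B3LYP-D3(BJ)/def2-SVP in the gas phase. The blind forecast of 75.0 kcal/mol for the barrier in electronic energy above the separated molecules at ωB97M-V/def2-TZVP//B3LYP-D3(BJ)/def2-SVP in the gas phase came out 23.5 kcal/mol too high.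

On the shape of the route, the path runs in one stage. Next, the cost of deforming each partner. The electronic distortion energy of partner A at B3LYP-D3(BJ)/def2-SVP in the gas phase, 41.6 kcal/mol, is larger than that of partner B, 22.2 kcal/mol. Set against these stands an electronic interaction energy of -16.8 kcal/mol between the two distorted partners at the transition state at B3LYP-D3(BJ)/def2-SVP in the gas phase.

Then the frontier orbitals. Partner A has the HOMO of partner A at -10.6 eV at B3LYP-D3(BJ)/def2-SVP and the LUMO of partner A at 1.9 eV at B3LYP-D3(BJ)/def2-SVP. Partner B has the HOMO of partner B at -6.6 eV at B3LYP-D3(BJ)/def2-SVP and the LUMO of partner B at -1.1 eV at B3LYP-D3(BJ)/def2-SVP. For the two possible pairings, the gap from the HOMO of partner B to the LUMO of partner A at B3LYP-D3(BJ)/def2-SVP, 8.5 eV, is smaller than the gap from the HOMO of partner A to the LUMO of partner B at B3LYP-D3(BJ)/def2-SVP, 9.5 eV.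

The saddle point itself has a single imaginary frequency of 1243i cm-1. C1-H1 makes up 52% of the stretching of the three forming and breaking bonds in the imaginary mode. In the same mode, O6-H1 makes up 46% of the stretching of the three forming and breaking bonds in the imaginary mode, and C4-C1 makes up 1% of the stretching of the three forming and breaking bonds in the imaginary mode.

Now the lengths, starting with the new carbon-carbon contact. The optimised structure has C4-C1 at 2.27 Å at the transition state; the path closes with C4-C1 at 1.53 Å at the product end of the path. The blind forecast of 2.15 Å for C4-C1 at the transition state came out 0.12 Å too short, which counts as a hit. On the oxygen side of the moving hydrogen, the structure has O6-H1 at 1.15 Å; the path closes with O6-H1 at 0.98 Å at the product end of the path. The blind forecast of 1.35 Å for O6-H1 at the transition state came out 0.20 Å too long. The hydrogen's old bond stands at the other side: the path opens with C1-H1 at 1.10 Å at the reactant end of the path, and the saddle point has C1-H1 at 1.49 Å at the transition state.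

By bond order is meant the Wiberg bond order in the IAO basis, by charge the IAO charge, at B3LYP-D3(BJ)/def2-SVP. How far has each bond come? The saddle point carries C4-C1 with a bond order of 0.37 at the transition state, O6-H1 with a bond order of 0.51 and C1-H1 with a bond order of 0.35. The chain of partner B carries C7-O6 with a bond order of 1.30, C7-C8 with a bond order of 1.47 and C4-C8 with a bond order of 1.29. C4-C1 has covered 37% of the way to its product bond order. Beside it, O6-H1 has covered 66% of the way to its product bond order, and C1-H1 has covered 63% of the way to its product bond order. Bond by bond, O6-H1 is further along than C4-C1 at the transition state, and at the transition state, C4-C1 is less advanced than C1-H1. The three forming and breaking bonds have made 55% of their change in bond order on average at the transition state, and the structure has a synchronicity of 0.83 at the transition state. The blind forecast that the transition state would be central holds: the transition state is central.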